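I begin with what the forecaster had: the structures, the bonds that change, the level and the medium. It had no number of the calculation. Here is the step as drawn: `c1c(NC(c2cccs2)=O)ccc(c1)N1CC[C@@H](C1)[N:9]1CCC[C@@H]1C.C(=C)[CH2:5][Br:3]>>C=C[CH2:5][N@@+:9]1([C@H]2CCN(c3ccc(NC(=O)c4cccs4)cc3)C2)CCC[C@@H]1C.[Br-:3]`

In kind, the step is a substitution of halide by a tertiary amine.

I read the drawing. In the substrate N9 carries three carbons and no hydrogen. In the allyl bromide C5 carries Br3 and a vinyl group. N9-C5 forms and C5-Br3 breaks. On the product side N9 bears a positive charge and Br3 is bromide.

The forecaster reasoned that two neutral partners would give an ion pair, and that only their mutual attraction would stabilise the charges. It argued that this separation of charge should cost energy. The forecaster thought the vinyl group beside C5 would help. It judged bromide a good leaving group and the amine nitrogen a strong donor. Against that, the forecaster argued that both flanks of N9 were branched, and that the new quaternary centre would cost energy too. It concluded that this branching should raise the barrier somewhat. It expected C5-Br3 to be stretched beyond its normal length at the saddle point. It expected N9-C5 to stay longer than a finished bond. The branching should keep that bond a little long.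

Now the calculation. The source of both energies and geometries is OrbMol v2, a neural network potential. Counting starts at the two partners' complex, with gas-phase electronic energy, unless noted.

How high is the step? The calculation shows a barrier of 32.4 kcal/mol. The blind guess of 18.0 kcal/mol for the barrier lay 14.4 kcal/mol too low. The path began from a single initial conformer.

What does the transition state look like? Its geometry has N9-C5-Br3 at 160° at the saddle. Charges and Wiberg bond orders were taken from GFN2-xTB. The same structure carries a bond order of 0.39 for N9-C5 at the saddle and a bond order of 0.40 for C5-Br3.

Now the bond to bromine. In the optimised structures I read a C5-Br3 distance of 1.96 Å at the reactant end and a C5-Br3 distance of 2.62 Å in the transition state. The forecast of 2.50 Å for C5-Br3 lay 0.12 Å too short.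

The new bond comes next. The computed structures have N9-C5 of length 1.53 Å at the end of the path and an N9-C5 distance of 1.96 Å at the transition state. The guess of 2.12 Å for N9-C5 was 0.16 Å too long. The potential imitates ωB97M-V in def2-TZVPD.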